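The fluoro member is `O=[C:8]=[CH:3]F.CC(C)(C)OC[CH:1]=[O:5]>>CC(C)(C)OC[C@H:1]1[C@H:3](F)[C:8](=O)[O:5]1`, and the chloro member is `O=[C:8]=[CH:3]Cl.CC(C)(C)OC[CH:1]=[O:5]>>CC(C)(C)OC[C@H:1]1[C@H:3](Cl)[C:8](=O)[O:5]1`. One class holds both reactions shown: taken from left to right as drawn, either one is a [2+2] cycloaddition of a ketene with a carbonyl compound to a beta-lactone.

Both members have one and the same aldehyde on the left-hand side, `CC(C)(C)OC[CH:1]=[O:5]`, whose carbonyl group joins C1 to O5 and whose other end is a tert-butyl ether. Beside it stands a ketene: `O=[C:8]=[CH:3]F` in the fluoro member and `O=[C:8]=[CH:3]Cl` in the chloro member. In each ketene, C8 is the central carbon, doubly bonded to its own oxygen and to C3. The right-hand side of each reaction holds one molecule with a four-membered lactone ring: `CC(C)(C)OC[C@@H:1]1[O:5][C:8](=O)[C@H:3]1F` in the fluoro member and `CC(C)(C)OC[C@@H:1]1[O:5][C:8](=O)[C@H:3]1Cl` in the chloro member. That ring runs from C1 through C3, C8 and O5 back to C1. The right-hand side has two bonds that the left-hand side lacks: C3-C1 forms between the two carbons, and C8-O5 forms between the central ketene carbon and the aldehyde oxygen. No pair of atoms bonded on the left-hand side is parted on the right-hand side, but C3-C8 drops to a single bond, and C1-O5 drops to a single bond. The one group changed is the halogen atom, fluorine in the fluoro member and chlorine in the chloro member. On each side it stands on C3, an atom whose bonds change: the terminal ketene carbon on the left, and the ring carbon between C1 and C8 on the right.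

The structures of reactants and products were optimised once, in the gas phase, and both media use them; a reaction energy is, for both members, the difference between the separate, relaxed molecules of the two sides, left-hand side subtracted from right-hand side; reaction energies are ranked with their signs, the more negative being the lower, and not ranked at 1.0 kcal/mol or less apart; what is compared throughout is the electronic reaction energy at B3LYP-D3(BJ)/def2-SVP. For the reaction energy in the gas phase the calculation returns -47.6 kcal/mol for the fluoro member and -41.1 kcal/mol for the chloro member; the difference comes to 6.5 kcal/mol, and the lower value belongs to the fluoro member. The fluoro member has a reaction energy of -47.4 kcal/mol in a conductor-like polarizable continuum model of toluene, the chloro member one of -40.9 kcal/mol; the difference comes to 6.5 kcal/mol, and the lower value belongs to the fluoro member. The chloro member's reaction energy less the fluoro member's equals the energy of an exchange on paper, in which the chloro member's reaction runs forwards and the fluoro member's backwards. Between the gas phase and the conductor-like model of toluene the shifts in reaction energy are +0.2 kcal/mol for the fluoro member, +0.2 kcal/mol for the chloro member; the difference is +6.5 kcal/mol both times: unchanged to the tenth. In this class, where 461 pairs of 357 reactions are counted, by size, reaction energies shift by 0.2 kcal/mol in the median and differences change by 0.2 kcal/mol; eight in ten differences change by no more than 0.4 kcal/mol; a lower member can be named in the gas phase in 393 pairs: in the conductor-like model of toluene the same member is lower in 387, the other in none, and the call is too close in 6; that count includes this pair. On a further pair from this class, the difference in the gas phase is kept as the estimate in the conductor-like model of toluene, with 0.4 kcal/mol either way covering eight cases out of ten; the lower member stays the lower in 387 of 393 pairs that can be ranked; single reaction energies are shifted no more than differences in this class: 0.2 kcal/mol against 0.2 kcal/mol in the median; whether the continuum model is right in itself, these counts do not say. The rule holds exactly here: the difference is the same to the tenth at both settings; the fluoro member stays the lower member, in the gas phase and in the conductor-like model of toluene.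

How often such an estimate holds was counted on some computed cases of the class; for further cases it may hold less often.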